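Exam question: follow the reaction below along its path from the reactant end to the product end, and say where its transition state lies and how high its barrier stands.

The reaction as drawn is `F[B:1](F)[CH2:8]/[CH:5]=[CH:6]/c1ccccc1>>F[B:1](F)[C@H:6](c1ccccc1)[CH:5]=[CH2:8]`. In the reactant, B1 carries two fluorine atoms and is bonded to the methylene carbon C8. C8 is joined to C5, C5 is double-bonded to C6, and C6 bears the phenyl ring. In the product, B1 is bonded to C6, the carbon that carries the phenyl ring, and C8 is a terminal methylene group double-bonded to C5. C6 then holds four different groups as drawn: B1, the phenyl ring, C5 and a hydrogen. The two fluorine atoms stay on B1 on both sides of the arrow, and the three carbons C8, C5 and C6 form one unbroken chain on both sides. The step drawn here, read from left to right, is a 1,3-borotropic shift of an allylboron compound.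

At boron, B1-C6 forms and B1-C8 breaks. In the carbon chain, C8-C5 rises to a double bond and C5-C6 drops to a single bond. Three things cannot be read off the drawing: where the transition state lies, how far the bond changes have come there, and how high the barrier stands.

For the numbers, energies are given in electronic energy at B3LYP-D3(BJ)/def2-SVP in the gas phase, unless something else is named, and a barrier is counted from the minimum at the reactant end of the path. For the bonds, charges are IAO charges and bond orders are Wiberg bond orders in the IAO basis.

In the calculation, with the eye on B1, C6 and C8, 2% into the stretch of the path in which the bonds change, the electronic energy at B3LYP-D3(BJ)/def2-SVP in the gas phase stands at 12.9 kcal/mol above the minimum at the reactant end of the path; B1-C6 is 2.48 Å long (bond order 0.10), B1-C8 is 1.57 Å long (0.93).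

Where does the transition state lie? The transition state lies at 54% of the stretch of the path in which the bonds change.

How far have the bond changes come at that point? Judged by how far the bond changes have come at the transition state, 53% on average (under 40% early, over 60% late), the transition state is central; the per cent of the stretch says where it lies on the way, which is another measure.

How high is the barrier? The calculation gives a barrier of 32.6 kcal/mol in electronic energy above the minimum at the reactant end of the path at B3LYP-D3(BJ)/def2-SVP in the gas phase. Beside it stands a barrier of 31.2 kcal/mol in electronic energy above the minimum at the reactant end of the path at ωB97M-V/def2-TZVP//B3LYP-D3(BJ)/def2-SVP in the gas phase. The path has a single stage.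

Then the atoms to read are again B1, C6 and C8, and 76% into the stretch of the path in which the bonds change, the electronic energy at B3LYP-D3(BJ)/def2-SVP in the gas phase stands at 24.0 kcal/mol above the minimum at the reactant end of the path; B1-C6 is 1.61 Å long (bond order 0.81), B1-C8 is 2.21 Å long (0.21).

At 76% of that stretch the path is not yet at its end: the energy there lies 17.8 kcal/mol above the minimum at the product end of the path. The step has a reaction energy of 6.2 kcal/mol in electronic energy between the minima at the two ends of the path at B3LYP-D3(BJ)/def2-SVP in the gas phase.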